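Let us put the step on the board and read it from left to right: `FC(F)[C:5]([O:7][CH2:6][CH:1]=[CH2:2])=[S:3]>>FC(F)[C:5](=[O:7])[S:3][CH2:2][CH:1]=[CH2:6]`.

The forecaster reasoned straight away that the product side should be strongly favoured. It reasoned that a carbon-oxygen double bond should be far stronger than a carbon-sulfur double bond. The forecaster argued that this gain should outweigh trading a carbon-oxygen single bond for a carbon-sulfur single bond.

Now let us read the drawing itself. In the reactant, S3 is double-bonded to C5, O7 links C5 to C6, and the allyl chain runs from C6 through C1 to C2. In the product, S3 carries C2, and O7 is the carbonyl oxygen on C5. So S3-C2 forms and O7-C6 breaks. C5-O7 rises to a double bond and S3-C5 drops to a single bond. Along the chain, C6-C1 rises to a double bond and C1-C2 drops to a single bond.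

As drawn, from left to right, this step is a concerted [3,3] rearrangement of an O-allylic thiono compound to the S-allylic thiolo compound.

The forecaster concluded that a step releasing this much energy would have an early transition state, one resembling the reactant. It reasoned that the difluoromethyl group on C5 should pull electron density from that carbon. That pull should make S3 a more willing recipient of the allyl carbon, and it should lower the barrier. The forecaster expected a single figure for the barrier from this line of thought. With an early saddle point, O7-C6 should be stretched only moderately from its normal single-bond length. The forecaster argued that S3-C2 should still be quite long, with sulfur a large atom that should form long bonds.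

Now we turn to the calculation, and we take the geometry before any energy. The optimised saddle point has the reacting atoms in a ring of six atoms, in a chair.

Take the breaking bond. The path opens with an O7-C6 distance of 1.45 Å at the reactant end of the path, and the saddle point of the calculation has an O7-C6 distance of 1.93 Å at the transition state. The forecast of 1.95 Å for O7-C6 is 0.02 Å longer than the calculated value and counts as a hit.

On the other side of the ring, the path closes with an S3-C2 distance of 1.85 Å at the product end of the path, and the computed saddle point has an S3-C2 distance of 2.65 Å at the transition state. The forecast of 2.60 Å for S3-C2 is 0.05 Å shorter than the calculated value and counts as a hit.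

How far have the bonds come at that point? By bond order is meant the Wiberg bond order in the IAO basis, by charge the IAO charge, at B3LYP-D3(BJ)/def2-SVP. The two bonds at the heart of the step carry a bond order of 0.26 for S3-C2 at the transition state and a bond order of 0.40 for O7-C6. Around the ring we also find a bond order of 1.45 for C5-O7 and a bond order of 1.46 for S3-C5, while the allyl chain has a bond order of 1.35 for C6-C1 and a bond order of 1.60 for C1-C2. On the oxygen we read a charge of -0.27 e on O7 at the reactant end of the path beside a charge of -0.37 e on O7 at the transition state. In terms of progress, S3-C2 stands at 27% of its change in bond order, and O7-C6 stands at 55% of its change in bond order. The two forming and breaking bonds have made 41% of their change in bond order on average. The blind forecast that the transition state would be early does not hold: the transition state is central.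

Now the course of the path. Along the path the bonds change in one stage, and along the path S3-C2 lags behind O7-C6. The saddle point carries a synchronicity of 0.66 at the transition state.

That leaves the energies, so we write the convention on the board. The level is ωB97M-V/def2-TZVP//B3LYP-D3(BJ)/def2-SVP in the gas phase and the energies are given in electronic energy, unless something else is named; a barrier is counted from the reactant at its lowest located minimum. For the overall step the calculation has a -11.9 kcal/mol reaction energy in electronic energy between the separate, relaxed molecules of the two sides at ωB97M-V/def2-TZVP//B3LYP-D3(BJ)/def2-SVP in the gas phase.

Two continuum media give us a look at the effect of surroundings on the climb. Going from the gas phase to the SMD (solvation model based on density) continuum model of toluene at B3LYP-D3(BJ)/def2-SVP, in electronic energy, lowers the barrier, counted from the reactant at its lowest located minimum, by 1.1 kcal/mol. Going from the gas phase to the SMD (solvation model based on density) continuum model of acetonitrile at B3LYP-D3(BJ)/def2-SVP, in electronic energy, lowers the barrier, counted from the reactant at its lowest located minimum, by 2.1 kcal/mol.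

How high is the climb across the functionals? On the geometries optimised at B3LYP-D3(BJ)/def2-SVP, the saddle point's and those of the minima on both sides, the barrier in electronic energy above the reactant at its lowest located minimum in the gas phase comes to 25.9 kcal/mol at B3LYP-D3(BJ)/def2-SVP, 30.4 kcal/mol at M06-2X/6-311+G(d,p), 31.2 kcal/mol at M06-2X/6-31G(d), 31.5 kcal/mol at ωB97X-D/def2-TZVP and 30.7 kcal/mol at ωB97M-V/def2-TZVP. The blind forecast of 24.0 kcal/mol for the barrier in electronic energy above the reactant at its lowest located minimum at ωB97M-V/def2-TZVP//B3LYP-D3(BJ)/def2-SVP in the gas phase lies 6.7 kcal/mol under the calculated value.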